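`FC(F)[C:4](=[CH2:1])[N-:9][N+:2]#[C:8]c1ccccc1>>FC(F)[C:4]1=[N:9][N:2]=[C:8](c2ccccc2)[CH2:1]1`

`Brc1ccc([C:4](=[CH2:1])[N-:9][N+:2]#[C:8]c2ccccc2)cc1>>Brc1ccc([C:4]2=[N:9][N:2]=[C:8](c3ccccc3)[CH2:1]2)cc1`

Each of the two reactions drawn here, read from left to right, is a 1,5-electrocyclisation of an N-vinyl nitrile imine.

In the difluoromethyl member and the 4-bromophenyl member alike, the same chain of five atoms reacts: the methylene end C1, the vinyl carbon C4, then N9, N2 and C8, with a phenyl ring on C8. Each reactant is a neutral molecule that carries a formal negative charge on N9 and a formal positive charge on N2. C1 and C4 are joined by a double bond, N2 and C8 by a triple bond, and N9 links the vinyl carbon to N2. One new bond is drawn, C8-C1, and it closes the chain into a ring; no bond breaks as drawn. C4-C1 drops to a single bond, N9-C4 rises to a double bond, and C8-N2 is drawn double in the product. N2 and N9 remain joined by a single bond. The one group that is changed sits on C4: a difluoromethyl group in the difluoromethyl member, a 4-bromophenyl group in the 4-bromophenyl member. C4 forms no new bond itself; it stands next to C1, which takes the new bond, and next to N9. Each product is an uncharged five-membered ring of C1, C4, N9, N2 and C8, with the two nitrogen atoms adjacent, the changed group on C4, the phenyl ring on C8, and C1 a ring methylene between C4 and C8.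

Gaps of 1.0 kcal/mol or less are left uncalled; both levels use one set of geometries, optimised at B3LYP-D3(BJ)/def2-SVP; the barriers are given in electronic energy, in the gas phase; for either member a barrier is the height above the reactant at its lowest located minimum.

For the difluoromethyl member the barrier at M06-2X/def2-TZVP is 18.9 kcal/mol, for the 4-bromophenyl member it is 17.8 kcal/mol: the 4-bromophenyl member has the lower barrier, by 1.1 kcal/mol.

At ωB97M-V/def2-TZVP, the difluoromethyl member has a barrier of 13.9 kcal/mol and the 4-bromophenyl member one of 12.9 kcal/mol: the two lie 1.0 kcal/mol apart, too close to call.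

With the change of level the difluoromethyl member's barrier moves by -5.0 kcal/mol and the 4-bromophenyl member's by -4.9 kcal/mol; taken as the 4-bromophenyl member's barrier less the difluoromethyl member's, the gap is -1.1 kcal/mol at M06-2X/def2-TZVP and -1.0 kcal/mol at ωB97M-V/def2-TZVP, a move of 0.1 kcal/mol.

Over 86 counted pairs, made of 59 reactions of this class, a gap moves by 0.1 kcal/mol in the median where a barrier moves by 4.9 kcal/mol (sizes alone), and by 0.3 kcal/mol or less in eight pairs of ten; the order that is called at M06-2X/def2-TZVP, in 25 pairs, stands at ωB97M-V/def2-TZVP in 18, is turned round in none and is too close to call in 7; the count takes in this pair too.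

For a further pair of this class, carry the gap over from M06-2X/def2-TZVP to ωB97M-V/def2-TZVP unchanged and allow 0.3 kcal/mol, which covers eight cases of ten; a barrier by itself moves by 4.9 kcal/mol in the median, at least twice as far as a gap (0.1 kcal/mol); what is counted is what the change of level does to a pair's gap, not the error of either level.

For this pair the gap's move is 0.1 kcal/mol: within the 0.3 kcal/mol that covers eight cases of ten; and the order that is called at M06-2X/def2-TZVP cannot be called at ωB97M-V/def2-TZVP.

How often such an estimate holds was counted on some computed cases of the class; for further cases it may hold less often.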